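`[BH3-:5][NH3+:4].CC(C)[CH:8]=[O:1]`

Let us begin with what we can draw. In both reactions `[BH3-:5][NH3+:4]` carries H5 on B5 and H4 on N4, and each partner has C8 double-bonded to O1. H5 must end on C8 and H4 must end on O1. The H5-C8 and H4-O1 bonds form, the B5-H5 and H4-N4 bonds break, and C8-O1 drops to a single bond. The one change sits right on C8, an atom that takes on a new bond: `CC(C)[CH:8]=[O:1]` has an isopropyl group there, and `C=O` has a hydrogen in that place.

The forecaster reasoned that an alkyl group would push electron density into C8 and leave that carbon less eager to accept hydride. It also expected the branching beside C8 to hinder the approaching borane fragment. The forecaster concluded that the hydrogen member would have the lower barrier, and it judged how wide the gap would be.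

What follows is electronic energy at ωB97M-V/def2-TZVP on geometries from B3LYP-D3(BJ)/def2-SVP in the gas phase wherever nothing else is named, with each barrier counted from the separated molecules. The blind forecast that the hydrogen member would have the lower barrier holds: the barrier in electronic energy above the separated molecules at ωB97M-V/def2-TZVP//B3LYP-D3(BJ)/def2-SVP in the gas phase for the hydrogen member, 2.0 kcal/mol, is lower than that for the isopropyl member, 3.6 kcal/mol. On the size of the gap, the blind forecast of 3.0 kcal/mol for the gap by which the hydrogen member would lie below the other, both barriers taken in electronic energy above the separated molecules at ωB97M-V/def2-TZVP//B3LYP-D3(BJ)/def2-SVP in the gas phase, came out 1.4 kcal/mol too large, which counts as a hit. Going from one member to the other, the barrier in electronic energy above the separated molecules at ωB97M-V/def2-TZVP//B3LYP-D3(BJ)/def2-SVP in the gas phase of the isopropyl member lies 1.6 kcal/mol above that of the hydrogen member.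

Now we put the two transition states side by side and take the bonds one at a time. By bond order is meant the Wiberg bond order in the IAO basis, at B3LYP-D3(BJ)/def2-SVP. The group stands on C8, and the first question on the board concerns H5: how far does it stand from B5 and from C8? The calculation gives lengths of 1.38 Å for H4-O1 and 1.43 Å for H5-C8 and 1.13 Å for H4-N4 and 1.35 Å for B5-H5 at the transition state of the hydrogen member, and the other side of the board has lengths of 1.34 Å for H4-O1 and 1.41 Å for H5-C8 and 1.16 Å for H4-N4 and 1.36 Å for B5-H5 at the transition state of the isopropyl member. The two members are about the same in the H5-C8 distance, the H4-N4 distance, the B5-H5 distance, the share of its change in bond order that H5-C8 has made and the share of its change in bond order that B5-H5 has made, all at the transition state.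

The bonds left to ask about are those of H4. H4-O1 at the transition state of the isopropyl member, 1.34 Å, is shorter than that bond at the transition state of the hydrogen member, 1.38 Å. In bond order, H4-O1 has made 26% of its change in bond order at the transition state of the hydrogen member, and H4-O1 has made 31% of its change in bond order at the transition state of the isopropyl member. On the nitrogen side, the share of its change in bond order that H4-N4 has made at the transition state of the hydrogen member, 25%, is smaller than that at the transition state of the isopropyl member, 31%.

Next we read each member on its own. H5-C8 is further along than H4-O1 at the transition state of the hydrogen member, and at the transition state of the hydrogen member, B5-H5 and H5-C8 are about equally far along. H4-O1 and H4-N4 are about equally far along at the transition state of the hydrogen member. Across the board, B5-H5 and H5-C8 are about equally far along at the transition state of the isopropyl member, and H4-O1 and H4-N4 are about equally far along at the transition state of the isopropyl member. On the position along the path, the transition state is early in both members.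

Both reactions leave `BN`, beside `CO` on one side and `CC(C)CO` on the other. For where the step ends, the reaction energy in electronic energy between the separate, relaxed molecules of the two sides at ωB97M-V/def2-TZVP//B3LYP-D3(BJ)/def2-SVP in the gas phase for the hydrogen member, -28.6 kcal/mol, is lower than that for the isopropyl member, -23.0 kcal/mol. Finally, we set the two barriers side by side once again: the barrier in electronic energy above the separated molecules at B3LYP-D3(BJ)/def2-SVP in the gas phase for the hydrogen member, -4.0 kcal/mol, is lower than that for the isopropyl member, -2.2 kcal/mol.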